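The forecaster pictured the step `O=[C:11]=[O:8].C[CH:4]1[CH2:9][C:2]1(O)[OH:3]>>O=[CH:11][OH:8].C[C:4](=[CH2:9])[C:2](O)=[O:3]` as one group transfer, with carbon dioxide taking up two hydrogens as the ring opened. The drawn structures fix the cast. Partner A is `C[CH:4]1[CH2:9][C:2]1(O)[OH:3]`, which bears H4, C2, O3, C4, H3 and C9, and partner B is `O=[C:11]=[O:8]`, which bears O8 and C11. C4 bears the methyl group and H4, C2 bears two hydroxyl groups, one of them O3 with H3, and C9 is the ring methylene. Two bonds form, C11-H4 and O8-H3. Three break, C4-H4, O3-H3 and C2-C9, so the three-membered ring opens. C4-C9 rises to a double bond, C2-O3 rises to a double bond, and C11-O8 drops to a single bond. At the transition state the reacting atoms form a ring of eight atoms.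

The forecaster reasoned that so wide a cyclic array would weaken orbital overlap and push the barrier upward. The forecaster judged carbon dioxide a reluctant acceptor of H4 unless O8 were being protonated in the same motion. The opening of the ring and the conjugated acid that would result should lower the cost. Breaking a carbon-carbon bond and a carbon-hydrogen bond in one step against a poor acceptor should still exact a price, and the forecaster inferred a figure for the barrier from that balance. The forecaster reasoned that the transfer of H4 would carry the heaviest bonding reorganization and that C4-H4 should stretch accordingly. It reasoned that the hydroxyl proton transfer would be the easier motion and would lag, so O3-H3 should stretch less. Overall the forecaster concluded that the transition state would be central.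

The energetics come next, and energies are given in electronic energy at ωB97M-V/def2-TZVP//B3LYP-D3(BJ)/def2-SVP in the gas phase, unless something else is named, and a barrier is counted from the complex of the two partners. The overall balance of the step is a reaction energy of -7.2 kcal/mol in electronic energy between the minima at the two ends of the path at ωB97M-V/def2-TZVP//B3LYP-D3(BJ)/def2-SVP in the gas phase. On the orbital side, the gap from the HOMO of partner B to the LUMO of partner A at B3LYP-D3(BJ)/def2-SVP, 11.2 eV, is larger than the gap from the HOMO of partner A to the LUMO of partner B at B3LYP-D3(BJ)/def2-SVP, 7.9 eV. The cost of reaching the saddle point divides between the two partners and their contact. The 58.8 kcal/mol of electronic energy to distort partner A, the 24.2 kcal/mol of electronic energy to distort partner B and the electronic interaction energy of -30.7 kcal/mol between them add up to the barrier of 52.3 kcal/mol in electronic energy above the separated molecules at B3LYP-D3(BJ)/def2-SVP in the gas phase. In the calculation the step has a barrier in electronic energy above the complex of the two partners at ωB97M-V/def2-TZVP//B3LYP-D3(BJ)/def2-SVP in the gas phase that comes to 68.8 kcal/mol. The blind forecast of 44.0 kcal/mol for the barrier in electronic energy above the complex of the two partners at ωB97M-V/def2-TZVP//B3LYP-D3(BJ)/def2-SVP in the gas phase lies 24.8 kcal/mol under the calculated value.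

Geometry is the second question, beginning with the bond that H4 leaves. The path opens with C4-H4 at 1.09 Å at the reactant end of the path and reaches C4-H4 at 1.31 Å at the transition state. The forecast of 1.40 Å for C4-H4 is 0.09 Å longer than the calculated value and counts as a hit. On the hydroxyl side, the path runs from O3-H3 at 0.97 Å at the reactant end of the path to O3-H3 at 1.03 Å at the transition state. The forecast of 1.15 Å for O3-H3 is 0.12 Å longer than the calculated value. The two new contacts at the saddle point stand at C11-H4 at 1.45 Å and O8-H3 at 1.53 Å. The ring bond runs from C2-C9 at 1.51 Å at the reactant end of the path to C2-C9 at 2.12 Å at the transition state.

What remains is the look of the transition state, and here by bond order is meant the Wiberg bond order in the IAO basis, by charge the IAO charge, at B3LYP-D3(BJ)/def2-SVP. The migrating hydrogen goes from H4 with a charge of 0.14 e at the reactant end of the path to H4 with a charge of 0.03 e at the transition state. The receiving carbon goes from C11 with a charge of 0.68 e at the reactant end of the path to C11 with a charge of 0.53 e at the transition state. Three other bonds carry a bond order of 1.23 for C4-C9, a bond order of 1.26 for C2-O3 and a bond order of 1.56 for C11-O8. For the carbon-hydrogen pair, C4-H4 has made 44% of its change in bond order, and C11-H4 has made 40% of its change in bond order. For the pair around H3, O3-H3 has made 28% of its change in bond order, and O8-H3 has made 26% of its change in bond order. The ring bond stands apart: C2-C9 has made 69% of its change in bond order. Among the breaking bonds, at the transition state, C4-H4 is less advanced than C2-C9. On average the several forming and breaking bonds stand at 41% of their change in bond order at the transition state, and the structure has a synchronicity of 0.82 at the transition state. The blind forecast that the transition state would be central holds: the transition state is central.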